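Reading `CC(C)Oc1cc[c:2](-[c:9]2[n:4][o:3][c:1](=O)[o:5]2)cn1>>CC(C)Oc1cc[c:2]([N:4]=[C:9]=[O:5])cn1.O=[C:1]=[O:3]` from the left, the pyridine ring carries two groups: an isopropoxy group, joined through its oxygen to the carbon next to the ring nitrogen, and, across the ring from that carbon, a second ring attached at C2. That second ring has five atoms, namely two oxygens, one nitrogen and two carbons, and one of its carbons bears a carbonyl oxygen outside the ring. C2 sits between two ring carbons that each bear a hydrogen, and its bond out of the pyridine goes to C9. C9 is the atom of the second ring that holds the pyridine, and its neighbours in that ring are N4 and O5. N4 is joined to O3, O3 to C1, and C1, the carbon with the carbonyl oxygen, is joined back to O5. At the pyridine carbon the partner changes: C2-C9 breaks and C2-N4 forms, which puts the nitrogen directly on the pyridine ring. In the same step N4-O3 breaks and C1-O5 breaks, and the second ring opens at these two places. C1 departs with O3 and its carbonyl oxygen as carbon dioxide, and O3-C1 rises to a double bond. C2 now bears an isocyanate group, in which N4 is double-bonded to C9 and C9-O5 rises to a double bond.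

This reaction's class has a card (a summary in numbers, counted over reactions of one class), which rests on 50 reactions of our own computing; each is, as drawn, a loss of carbon dioxide from a dioxazolone to an isocyanate (the Lossen type); all of them start from a 1,4,2-dioxazol-5-one whose position 3 bears a pyridin-3-yl ring with a group at its own position 6. The level is ωB97M-V/def2-TZVP//B3LYP-D3(BJ)/def2-SVP in the gas phase, the energies are electronic, and a barrier counts from the minimum at the reactant end of the path. Eight of ten barriers of the card lie between 44.1 kcal/mol and 45.0 kcal/mol; the median is 44.5 kcal/mol. On its own members, one left out at a time, the card's estimate errs by 0.3 kcal/mol on the mean and stays within two kcal/mol for 100% of them. For this reaction the estimate, the median of the other members, is 44.5 kcal/mol. The barrier that the calculation finds for this reaction is 43.8 kcal/mol. This reaction's barrier falls under the lower end of the span of eight of ten of the card's barriers. The estimate stands 0.7 kcal/mol too high, which is larger than the 0.3 kcal/mol that the card errs by on the mean. At the saddle point, eight of ten of the card's reactions show C2-N4 at 2.13 Å to 2.16 Å; estimate 2.15 Å, calculation 2.13 Å; eight of ten of the card's reactions show C2-C9 at 1.52 Å to 1.53 Å; estimate 1.52 Å, calculation 1.51 Å; eight of ten of the card's reactions show N4-O3 at 1.91 Å to 1.95 Å; estimate 1.93 Å, calculation 1.95 Å; eight of ten of the card's reactions show C1-O5 at 2.06 Å to 2.20 Å; estimate 2.14 Å, calculation 2.06 Å.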